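Which bonds change in the step `CO[C:4](=[O:1])[N:7](C)[Si:9](C)(C)C>>CO/[C:4]([O:1][Si:9](C)(C)C)=[N:7]\C`, and where does this step stand in its class?

Si9-O1 forms and Si9-N7 breaks: these are the bonds that have to be made and broken. As drawn, from left to right, this step is a 1,3-shift of a silyl group from nitrogen to oxygen.

The reactant is a methyl carbamate whose nitrogen bears a silyl group. Its carbonyl carbon C4 has a double bond to O1, a single bond to N7 and a single bond to a methoxy group. N7 has three partners: C4, a methyl group and Si9. Si9 is the silicon of a trimethylsilyl group, bonded to three methyl carbons and to N7. O1 is the terminal oxygen of the carbonyl group, with C4 as its one partner. The product has a carbon-nitrogen double bond in place of the carbonyl group. In it C4 is bonded to three heteroatoms: N7 through a double bond, O1 and the methoxy oxygen through single bonds. N7 has two partners, C4 and its methyl group. O1 has two partners, C4 and Si9, and links the carbon to the silyl group. Si9 has three methyl carbons and O1 as its four partners. Across the step, C4-O1 drops to a single bond and N7-C4 rises to a double bond.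

Each reaction energy is taken between the reactant and the product, each at its lowest located minimum; the energies are electronic, in the gas phase; the geometries come from B3LYP-D3(BJ)/def2-SVP and stay the same at both levels. This step's reaction energy reads 11.6 kcal/mol at B3LYP-D3(BJ)/def2-SVP and 9.7 kcal/mol at ωB97M-V/def2-TZVP; the shift is -1.9 kcal/mol. Among the 198 steps counted for this class, the shift has a median of -1.7 kcal/mol, eight of ten from -2.9 kcal/mol to -1.3 kcal/mol; among those counted, this step lies inside that span. On a further step of the class, take 1.7 kcal/mol off its reaction energy at B3LYP-D3(BJ)/def2-SVP to estimate the one at ωB97M-V/def2-TZVP, with a margin of 1.2 kcal/mol, as far as that span reaches from the median; it is the shift's spread that the margin measures: how near either level comes to the true value is another matter. For this step the rule yields 11.6 kcal/mol less 1.7 kcal/mol, that is 9.9 kcal/mol; the calculation at ωB97M-V/def2-TZVP has 9.7 kcal/mol, a gap of 0.2 kcal/mol, inside the margin.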